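What sits on the reacting atoms of `c1coc([C:6]#[CH:8])c1.C[S:1][OH:7]>>C[S@:1](/[CH:8]=[CH:6]/c1ccco1)=[O:7]`? In the alkyne `c1coc([C:6]#[CH:8])c1`, C6 is joined to the furan ring, at the ring carbon next to the ring oxygen, and C8 is the terminal alkyne carbon, which carries one hydrogen. In `C[S:1][OH:7]`, a methyl group sits on S1, and S1 is joined to O7, which carries H7.

The step drawn here, read from left to right, is a syn addition of a sulfenic acid to an alkyne over five centres, giving the vinyl sulfoxide.

Which bonds change, and between which atoms? Look at H7: O7-H7 breaks and C6-H7 forms, so this hydrogen passes from the oxygen of the acid to the alkyne carbon that bears the furan ring. At the terminal carbon, C8-S1 forms, and this new bond joins the sulfur to the alkyne. What is new in the product `C[S@@:1](=[O:7])/[CH:8]=[CH:6]/c1ccco1`? C6-C8 is now drawn as a double bond. C6 bears the furan ring and the former H7, C8 bears its own hydrogen and S1, and S1 bears the methyl group and O7, with the sulfur-oxygen bond drawn double.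

Gas phase, electronic energies, barriers from the separated molecules; the geometries come from B3LYP-D3(BJ)/def2-SVP. 11.6 kcal/mol at B3LYP/def2-SVP, 6.4 kcal/mol at B3LYP-D3(BJ)/def2-SVP: this step's barrier moves by -5.2 kcal/mol between the two. Computed alike, 338 steps of its class show a median move of -6.4 kcal/mol; between -9.1 kcal/mol and -5.1 kcal/mol fall eight of ten moves: this step lies inside that span. For a next step computed alike expect the barrier at B3LYP-D3(BJ)/def2-SVP within 2.7 kcal/mol of its barrier at B3LYP/def2-SVP plus the class's median: of the steps counted, eight of ten or more bear that out. Before anything is added, this step's two barriers stand 5.2 kcal/mol apart; the median puts the sum at 5.2 kcal/mol, a distance of 1.2 kcal/mol: within the allowance. This step is one of the 338 steps counted.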